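`N#C[C:8]#[N+:9][O-:6].O=C1CCC[CH:7]=[C:4]1F`

The ring in which the bonds change has five atoms: C8, N9, O6, C7 and C4. Three of them belong to one molecule, `N#C[C:8]#[N+:9][O-:6]`, and two to the other, `O=C1CCC[CH:7]=[C:4]1F`. In the cyano compound, C8 is joined by a triple bond to N9, and N9 is joined to O6; N9 carries a formal positive charge and O6 a formal negative one. The cyano group stands on C8, so the heavy atoms form an unbranched chain of five, with the cyano nitrogen at one end and O6 at the other.

The second molecule is a cyclic ketone. Its ring has six members and holds one carbon-carbon double bond, attached to the carbonyl carbon. That double bond is C4-C7. C4 is the ring carbon next to the carbonyl carbon and bears a fluorine atom; C7 bears a hydrogen atom and is attached to a chain of three methylene groups that runs round the ring to the carbonyl carbon.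

In this step C8-C4 forms, joining the carbon of the cyano compound to the fluorine-bearing carbon, and O6-C7 forms, joining the oxygen to the hydrogen-bearing carbon. In the same step C8-N9 drops to a double bond and C4-C7 drops to a single bond. O6 stays attached to N9.

The product, `N#C[C:8]1=[N:9][O:6][C@H:7]2CCCC(=O)[C@@:4]12F`, is a fused bicycle in which the new five-membered ring shares the edge between C4 and C7 with the carbocycle of the ketone. The cyano group remains on C8, now a ring atom. The fluorine remains on C4, which is bonded to fluorine, C7, C8 and the carbonyl carbon. The carbonyl group stays next to C4, and the hydrogen stays on C7. As drawn, C4 and C7 are stereocentres.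

51 reactions that we have computed ourselves make up a card of this reaction's class: each, as drawn, a 1,3-dipolar cycloaddition of a nitrile oxide to an alkene, each with a path that joins its two ends; all of them pair a nitrile oxide with a cyclic enone, and vary in the group on the nitrile oxide's carbon and in the group on the double-bond carbon beside the carbonyl carbon of the cyclohexenone. At ωB97M-V/def2-TZVP//B3LYP-D3(BJ)/def2-SVP in the gas phase, all energies are electronic; a barrier counts from the separated molecules. On the card the middle eight tenths of the barriers run from 8.6 kcal/mol to 14.5 kcal/mol, around a median of 12.2 kcal/mol. With each member left out in turn, the median of the others misses its barrier by 2.0 kcal/mol on the mean and comes within two kcal/mol for 57% of them. Left out in its turn, this reaction is given 12.1 kcal/mol. Calculated, the barrier is 14.5 kcal/mol. This barrier lies at the upper edge of the span in which eight of ten of the card's barriers lie. At 2.4 kcal/mol too low, the estimate's miss is about as large as the card's mean error of 2.0 kcal/mol. At the saddle point, C8-C4: between 2.12 Å and 2.28 Å in eight of ten of the card's reactions, 2.21 Å by the card's estimate, 2.22 Å in the calculation; O6-C7: between 2.20 Å and 2.56 Å in eight of ten of the card's reactions, 2.33 Å by the card's estimate, 2.27 Å in the calculation. As judged by how far its bonds have changed, the saddle point is early.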